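I start with what is drawn. The azide `C[Si](C)(C)[N:6]=[N+:8]=[N-:4]` has three nitrogens in a row. N6 carries the trimethylsilyl group, N8 sits in the middle with the formal positive charge, and N4 is the free end with the formal negative charge. The alkene `C/[CH:7]=[CH:3]/[N+](=O)[O-]` has two reacting carbons. C7 carries the methyl group, C3 carries the nitro group.

Both ends of the azide must find a carbon, and there are two ways to pair them. In the path called nitro-bearing carbon at substituted nitrogen, N6-C3 forms and N4-C7 forms, giving `C[C@H:7]1[N:4]=[N:8][N:6]([Si](C)(C)C)[C@@H:3]1[N+](=O)[O-]`. In the path called nitro-bearing carbon at terminal nitrogen, N6-C7 forms and N4-C3 forms, giving `C[C@H]1[C@H]([N+](=O)[O-])N=NN1[Si](C)(C)C`. Either way the product holds a ring of five atoms, made of the three nitrogens and the two carbons. The fork is only a question of which way round the azide lies on the alkene.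

What would one say from the structures alone? The forecaster reasoned that the leading interaction would run from the filled orbital of the azide to the empty orbital of the nitroalkene. It mistakenly thought that the filled orbital would be concentrated on N4, though in an azide that orbital is largest on the substituted nitrogen, here N6; it placed the empty one on C7, the carbon remote from the nitro group. From that mistaken premise, the forecaster argued that the matching of its two chosen sites would pair N4 with C7 and leave N6 to close onto C3. The forecaster expected that the nitro-bearing carbon at substituted nitrogen path would have the lower barrier, and on the same premise it expected the other pairing to be mismatched in orbitals and in charge. The trimethylsilyl group next to the nitro group was expected to count only mildly against this choice.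

I need a convention before any energy: energies are given in electronic energy at ωB97M-V/def2-TZVP//B3LYP-D3(BJ)/def2-SVP in the gas phase, unless something else is named, and a barrier is counted from the separated molecules. As to which barrier lies below the other, the blind forecast that the nitro-bearing carbon at substituted nitrogen path would have the lower barrier does not hold: the barrier in electronic energy above the separated molecules at ωB97M-V/def2-TZVP//B3LYP-D3(BJ)/def2-SVP in the gas phase on the nitro-bearing carbon at substituted nitrogen path, 19.4 kcal/mol, is higher than that on the nitro-bearing carbon at terminal nitrogen path, 17.9 kcal/mol. On the size of the gap, the blind forecast of 2.5 kcal/mol for the gap by which the nitro-bearing carbon at substituted nitrogen path would lie below the other, both barriers taken in electronic energy above the separated molecules at ωB97M-V/def2-TZVP//B3LYP-D3(BJ)/def2-SVP in the gas phase, came out 4.0 kcal/mol too large.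

Now I follow each path to its saddle point. I take the path with the nitro-bearing carbon at the substituted nitrogen and look at its two forming bonds: N6-C3 at the transition state of the nitro-bearing carbon at substituted nitrogen path, 2.09 Å, is longer than N4-C7, 1.98 Å. I turn to the path with the nitro-bearing carbon at the terminal nitrogen and ask the same thing: N6-C7 at the transition state of the nitro-bearing carbon at terminal nitrogen path, 1.99 Å, is shorter than N4-C3, 2.18 Å. I note that in each case the reacting atoms form a ring of five atoms at the saddle point. For the place along the path, the transition state is central in both paths.

How far have the bonds changed? A word on the measure: the bond orders are of Wiberg's kind, in the IAO basis, at B3LYP-D3(BJ)/def2-SVP. By that measure, the two paths are about the same in the mean share of their change in bond order that the two forming bonds have made and the synchronicity, all at the transition state.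

I commit to the verdict now. In the calculation, the barrier in electronic energy above the separated molecules at ωB97M-V/def2-TZVP//B3LYP-D3(BJ)/def2-SVP in the gas phase of the nitro-bearing carbon at substituted nitrogen path lies 1.5 kcal/mol above that of the nitro-bearing carbon at terminal nitrogen path. By these barriers, the nitro-bearing carbon at terminal nitrogen path is favoured over the nitro-bearing carbon at substituted nitrogen path, of the paths computed. I keep a caution beside it: only about two in three of the levels tried name this winner, and the verdict is that of ωB97M-V/def2-TZVP. At the level of the geometries themselves, the barrier in electronic energy above the separated molecules at B3LYP-D3(BJ)/def2-SVP in the gas phase on the nitro-bearing carbon at terminal nitrogen path, 12.6 kcal/mol, and that on the nitro-bearing carbon at substituted nitrogen path, 12.4 kcal/mol, are about the same.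

The products remain to be set side by side, and there the reaction energy in electronic energy between the separate, relaxed molecules of the two sides at ωB97M-V/def2-TZVP//B3LYP-D3(BJ)/def2-SVP in the gas phase on the nitro-bearing carbon at substituted nitrogen path, -28.2 kcal/mol, is lower than that on the nitro-bearing carbon at terminal nitrogen path, -23.1 kcal/mol.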